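Read the bonds off `Cc1cn[nH:7][c:3](=[O:1])c1.[OH2:9]>>Cc1cn[n:7][c:3]([OH:1])c1.[OH2:9]`: H7-N7 and O9-H9 break, H7-O9 and O1-H9 form. C3-O1, drawn double on the left, drops to a single bond. The ring of `Cc1cn[nH:7][c:3](=[O:1])c1` has six atoms and carries a methyl group. On the left, N7 holds H7 and is bonded to C3, which carries O1. The oxygen O9 of `[OH2:9]` holds H9. On the right, the former H7 is bonded to O9 and the former H9 to O1, and N7 carries no hydrogen. O9 therefore receives one hydrogen and gives away another.

As drawn, from left to right, this step is a tautomerisation by a 1,3-proton shift over one relay molecule.

What has to be known here? How high does the saddle point between the two sides stand, from what zero is that height counted, what becomes of the figure when the method changes, and where does the path end? A barrier needs its terms fixed: energies are given in electronic energy at ωB97M-V/def2-TZVP//B3LYP-D3(BJ)/ma-def2-SVP (with p functions on hydrogen) in a conductor-like polarizable continuum model of water, unless something else is named, and a barrier is counted from the separated molecules; the geometries were optimised in that medium too. With those terms, the calculation arrives at a barrier in electronic energy above the separated molecules at ωB97M-V/def2-TZVP//B3LYP-D3(BJ)/ma-def2-SVP (with p functions on hydrogen) in a conductor-like polarizable continuum model of water that comes to 13.9 kcal/mol.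

One figure from one method invites a check. Is it tied to that method? Keep the structures fixed and exchange only the method that prices them. On the geometries optimised at B3LYP-D3(BJ)/ma-def2-SVP (with p functions on hydrogen), the saddle point's and those of the minima on both sides, the barrier in electronic energy above the separated molecules in a conductor-like polarizable continuum model of water comes to 12.7 kcal/mol at B3LYP-D3(BJ)/ma-def2-SVP (with p functions on hydrogen), 12.5 kcal/mol at M06-2X/def2-TZVP, 15.7 kcal/mol at ωB97X-D/def2-TZVP and 13.9 kcal/mol at ωB97M-V/def2-TZVP.

What part do the surroundings play in the barrier? Each of the next comparisons keeps the structures and the method and swaps only the continuum. Going from the gas phase to a conductor-like polarizable continuum model of dichloromethane at B3LYP-D3(BJ)/ma-def2-SVP (with p functions on hydrogen), both on the geometries optimised in a conductor-like polarizable continuum model of water, in electronic energy, raises the barrier, counted from the separated molecules, by 6.3 kcal/mol. Next, going from the gas phase to a conductor-like polarizable continuum model of acetonitrile at B3LYP-D3(BJ)/ma-def2-SVP (with p functions on hydrogen), both on the geometries optimised in a conductor-like polarizable continuum model of water, in electronic energy, raises the barrier, counted from the separated molecules, by 7.0 kcal/mol. Then, going from the gas phase to a conductor-like polarizable continuum model of water at B3LYP-D3(BJ)/ma-def2-SVP (with p functions on hydrogen), both on the geometries optimised in a conductor-like polarizable continuum model of water, in electronic energy, raises the barrier, counted from the separated molecules, by 7.1 kcal/mol.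

Last, a barrier leaves open where the path ends. How do the minima at the two ends compare? The path shows a reaction energy in electronic energy between the minima at the two ends of the path at B3LYP-D3(BJ)/ma-def2-SVP (with p functions on hydrogen) in a conductor-like polarizable continuum model of water that comes to 8.7 kcal/mol. The calculation finds a reaction energy in electronic energy between the minima at the two ends of the path at ωB97M-V/def2-TZVP//B3LYP-D3(BJ)/ma-def2-SVP (with p functions on hydrogen) in a conductor-like polarizable continuum model of water that comes to 6.9 kcal/mol.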